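The structures drawn are `[C@@H:5]1(n2c(c(C(=O)O)cnc2/C(=N/Nc2ccc(cc2)CC(O)=O)CC1)=O)C.[N:4]1(C(c2ccccc2C1=O)=O)[O:6]>>c1(c(n2c(/C(CC[C:5]2C)=N/Nc2ccc(CC(O)=O)cc2)nc1)=O)C(O)=O.c1c2c(C(=O)[N:4]([OH:6])C2=O)ccc1`. In the substrate, C5 carries H5, a methyl group, a ring methylene and a ring nitrogen, and two carboxylic acid groups stand further out. In the phthalimide oxyl, O6 is bonded to N4, which stands between two carbonyl groups. Between the two sides of the drawing, C5-H5 breaks and H5-O6 forms. As drawn, the step is a hydrogen atom transfer to the phthalimide N-oxyl radical.

The forecaster was given the structures, the changing bonds, the method and what was asked, but no number. The forecaster reasoned that C5 would give a tertiary carbon radical with some help from the lone pair of the neighbouring ring nitrogen. That lone pair was thought to be partly tied up by the carbonyl and the heteroaromatic ring. The forecaster pictured a nearly symmetric, nearly linear transfer of H5. A central transition state should leave H5-O6 the shorter of the two bonds, because an oxygen-hydrogen bond would be intrinsically shorter than a carbon-hydrogen bond. The forecaster expected an added cost at a tertiary centre beside the ring carbonyl. It reasoned that attraction between the two partners would be partly lost on reaching the transition state. The forecaster judged that oxyl radicals of this type would abstract activated hydrogens with ease.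

Numbers mean gas-phase electronic energy, counted from the complex of both partners. The source of both energies and geometries is a neural network potential, OrbMol v2. The potential stands in for ωB97M-V with def2-TZVPD. A small network taught on like steps at the potential's target DFT level adjusted the electronic energies and left the geometries unchanged.

The climb comes out as a 29.4 kcal/mol barrier, and the blind forecast of 13.0 kcal/mol for the barrier was 16.4 kcal/mol too low. For the step as a whole, the computation yields an energy change of 12.5 kcal/mol, from one end of the path to the other, where the products stay together as one complex. Just one starting conformer and arrangement of the partners was followed.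

Within the phthalimide oxyl, the computed structures have N4-O6 measuring 1.25 Å at the reactant end of the path, N4-O6 measuring 1.33 Å at the transition state and N4-O6 measuring 1.36 Å at the path's product end. On the carbon side, the substrate shows a C5-H5 distance of 1.09 Å at the path's reactant end. Next comes C5-H5 measuring 1.37 Å at the transition state, and the guess of 1.30 Å for C5-H5 lay 0.07 Å too short. On the oxygen side, the product `C1(c2c(cccc2)C([N:4]1[OH:6])=O)=O` has an H5-O6 distance of 0.98 Å at the product end. Beside that value stands H5-O6 measuring 1.19 Å at the saddle, and the guess of 1.20 Å for H5-O6 lay 0.01 Å too long. Zero-point energy is missing from the electronic energies, and a hydrogen moves in this step. A hydrogen bond that is not drawn joins the former H5 to a carbonyl oxygen (three bonds from C5) at the end.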